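What happens to the bonds of the ring in `N#CC[C@H:5]1[CH:9]=[N:2][CH2:1]1>>N#CC/[CH:5]=[CH:9]/[N:2]=[CH2:1]`?

Let us start with the bonds that have to be made and broken. C5-C1 breaks, and that is the one bond lost outright. No two atoms that start apart end up joined, so no bond is made from scratch. The remaining changes are changes of order. C5-C9 rises to a double bond, N2-C1 rises to a double bond, and C9-N2 drops to a single bond.

Now read the two drawings slowly, atom by atom. The ring holds four atoms: C5, C9, N2 and C1. C5 carries one hydrogen and a side chain, a methylene bearing the cyano group, and it is a stereocentre as drawn. C9 carries one hydrogen and is doubly bonded to N2. C1 is the ring's methylene, bonded to N2 and to C5. On the other side of the arrow the ring is gone and there is an open chain in which C5 is doubly bonded to C9, C9 is singly bonded to N2, and N2 is doubly bonded to C1, now a terminal methylene. The double bond between C5 and C9 is drawn trans. The side chain is drawn the same on both sides of the arrow.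

As drawn, from left to right, this step is a four-electron ring opening of a 1-azetine.

Now the numbers, and two conventions come with them. The level is B3LYP-D3(BJ)/def2-SVP in the gas phase and the energies are given in electronic energy, unless something else is named; a barrier is counted from the minimum at the reactant end of the path. For the bonds, by bond order is meant the Wiberg bond order in the IAO basis.

Keep your eye on C5-C1, the bond that breaks. 27% into the stretch of the path in which the bonds change, the electronic energy at B3LYP-D3(BJ)/def2-SVP in the gas phase stands at 29.7 kcal/mol above the minimum at the reactant end of the path; C5-C1 is 1.97 Å long (bond order 0.79).

How high does the path go? The step comes with a 33.3 kcal/mol barrier in electronic energy above the minimum at the reactant end of the path at B3LYP-D3(BJ)/def2-SVP in the gas phase. Beside it stands a 36.4 kcal/mol barrier in electronic energy above the minimum at the reactant end of the path at ωB97M-V/def2-TZVP//B3LYP-D3(BJ)/def2-SVP in the gas phase.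

Where does the transition state lie? The transition state lies at 42% of the stretch of the path in which the bonds change.

And how far have the bond changes come there? Judged by how far the bond changes have come, the transition state is central.

At what point of the stretch has C5-C1 gone through the middle of its change? C5-C1 reaches half of its change at 47% of the stretch of the path in which the bonds change.

Return to C5-C1 on the product side of the transition state. 98% into the stretch of the path in which the bonds change, the electronic energy at B3LYP-D3(BJ)/def2-SVP in the gas phase stands at 10.1 kcal/mol above the minimum at the reactant end of the path; C5-C1 is 2.52 Å long (bond order 0.12). The point at 98% of that stretch is not the path's end: its energy stands 16.8 kcal/mol above the minimum at the product end of the path. The calculation finds a reaction energy in electronic energy between the minima at the two ends of the path at B3LYP-D3(BJ)/def2-SVP in the gas phase that comes to -6.7 kcal/mol.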